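Let us write the step on the board and take it slowly: `Cl[Si:4]Cl.C[SiH3:9]>>C[SiH2:9][SiH:4](Cl)Cl`. The forecaster pictured an empty orbital on Si4 reaching for H9 of the other molecule. The step drawn here, read from left to right, is an insertion of a silylene into the Si-H bond of a hydrosilane. The silylene in this step bears a hetero atom on its silicon. For our talk, partner A is `Cl[Si:4]Cl`, which bears Si4, and partner B is `C[SiH3:9]`, which bears H9 and Si9. Read off the drawing, Si4 carries two chlorines, Si9 carries a methyl group, and H9 sits on Si9. Two bonds form, Si4-Si9 and Si4-H9, and Si9-H9 breaks.

The forecaster reasoned that the two chlorines would make the empty orbital on Si4 a better acceptor. It reasoned too that the chlorine lone pairs would feed back into Si4. That second effect should make Si4 reluctant to become a tetravalent centre and should push the barrier up. The forecaster guessed a number for the barrier above the complex of the two partners by weighing these two effects. At the saddle point H9 was expected to stay largely bound to Si9. The Si4-H9 contact should then be stretched well beyond a normal bond, and the Si4-Si9 separation should still be long. The forecaster concluded that these distances would lie closer to the complex than to the product, so the transition state would be early.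

Now we turn to the calculation, and we go through the geometry one bond at a time. Take the new bond between the two silicons. On the board go an Si4-Si9 distance of 2.34 Å at the product end of the path and an Si4-Si9 distance of 2.39 Å at the transition state. The forecast of 2.80 Å for Si4-Si9 is 0.41 Å longer than the calculated value. H9 ends up on Si4, and here we note an Si4-H9 distance of 1.49 Å at the product end of the path and an Si4-H9 distance of 1.68 Å at the transition state. The forecast of 1.70 Å for Si4-H9 is 0.02 Å longer than the calculated value and counts as a hit. What of the bond that breaks? We find an Si9-H9 distance of 1.52 Å at the reactant end of the path and an Si9-H9 distance of 1.78 Å at the transition state. Si9-H9 at the transition state, 1.78 Å, is longer than Si4-H9, 1.68 Å.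

One more look at the geometry: how do the atoms move as the structure crosses the saddle? The optimised structure has a single imaginary frequency of 422i cm-1. In that motion, Si9-H9 makes up 69% of the stretching of the three forming and breaking bonds in the imaginary mode, and Si4-H9 makes up 25% of the stretching of the three forming and breaking bonds in the imaginary mode. Si4-Si9 makes up 5% of the stretching of the three forming and breaking bonds in the imaginary mode.

Distances are one measure, and we want a second one beside them. By bond order is meant the Wiberg bond order in the IAO basis, by charge the IAO charge, at B3LYP-D3(BJ)/def2-SVP. At the saddle point the computed structure carries an Si4-Si9 bond order of 0.65 at the transition state, an Si4-H9 bond order of 0.61 and an Si9-H9 bond order of 0.32. The guess that H9 would stay largely bound to Si9 does not hold: H9 is already bound more to Si4. Si4-H9 and Si9-H9 are about equally far along at the transition state. Along the path the bonds change in one stage. Now the look of the saddle point as a whole. On average the three forming and breaking bonds stand at 62% of their change in bond order at the transition state, with a synchronicity of 0.97 at the transition state. The blind forecast that the transition state would be early does not hold: the saddle point is late.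

Before the energies, a glance at the frontier orbitals of the two molecules. The gap from the HOMO of partner B to the LUMO of partner A at B3LYP-D3(BJ)/def2-SVP, 6.0 eV, is smaller than the gap from the HOMO of partner A to the LUMO of partner B at B3LYP-D3(BJ)/def2-SVP, 8.4 eV.

Now we can ask what the climb costs. Barriers are counted from the complex of the two partners; unless something else is named they are given in electronic energy, in the gas phase, at ωB97M-V/def2-TZVP//B3LYP-D3(BJ)/def2-SVP. For the step as a whole the calculation gives a reaction energy of -28.3 kcal/mol in electronic energy between the minima at the two ends of the path at ωB97M-V/def2-TZVP//B3LYP-D3(BJ)/def2-SVP in the gas phase. Let us split the climb into what each molecule pays to reach its shape at the saddle point and what the two get back from each other. The 0.9 kcal/mol of electronic energy to distort partner A, the 28.6 kcal/mol of electronic energy to distort partner B and the electronic interaction energy of -12.5 kcal/mol between them add up to the barrier of 17.0 kcal/mol in electronic energy above the separated molecules at B3LYP-D3(BJ)/def2-SVP in the gas phase. The electronic distortion energy of partner B at B3LYP-D3(BJ)/def2-SVP in the gas phase, 28.6 kcal/mol, is larger than that of partner A, 0.9 kcal/mol. The last entry on our board is a barrier in electronic energy above the complex of the two partners at ωB97M-V/def2-TZVP//B3LYP-D3(BJ)/def2-SVP in the gas phase that comes to 20.1 kcal/mol. The blind forecast of 15.0 kcal/mol for the barrier in electronic energy above the complex of the two partners at ωB97M-V/def2-TZVP//B3LYP-D3(BJ)/def2-SVP in the gas phase lies 5.1 kcal/mol under the calculated value.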